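The azide `Fc1ccc([N:7]=[N+:6]=[N-:9])cc1` carries a para-fluorophenyl ring on N7, and its chain runs on through N6, which bears the formal positive charge, to N9, which bears the formal negative charge. The alkene `CS(=O)(=O)[C:5](C)=[CH2:3]` has a methylsulfonyl group and a methyl group on C5, while C3 is an unsubstituted methylene end. The reaction joins the two: `Fc1ccc([N:7]=[N+:6]=[N-:9])cc1.CS(=O)(=O)[C:5](C)=[CH2:3]>>CS(=O)(=O)[C@:5]1(C)[N:7](c2ccc(F)cc2)[N:6]=[N:9][CH2:3]1`.

As drawn, from left to right, this step is a 1,3-dipolar cycloaddition of an azide to an alkene.

Two bonds form, N7-C5 and N9-C3. C5-C3 and N7-N6 each drop to a single bond. The product ring holds five atoms: C5, N7, N6, N9 and C3.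

The forecaster reasoned that the sulfonyl group should lower the empty orbital of the alkene. It expected the step to run faster on that account than with a plain alkene. It thought azide additions to simple alkenes intrinsically slow, and it expected the sulfone to trim that barrier. Against that, C5 would end up a fully substituted ring carbon, and the forecaster expected this to add some energy back. For the overall energy, the forecaster pictured a carbon-carbon pi bond and the azide's nitrogen-nitrogen pi system traded for two new sigma bonds to carbon. It expected a net release of energy. It judged that the five-membered ring would carry only a small penalty, and that the quaternary centre at C5 would add a further one.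

Two questions remain: how high the barrier stands, and where the step ends. Here the level is ωB97M-V/def2-TZVP//B3LYP-D3(BJ)/def2-SVP in the gas phase, energies are told in electronic energy and a barrier is measured from the separated molecules, save where something else is named.

The climb to the saddle point comes out as a 17.6 kcal/mol barrier at ωB97M-V/def2-TZVP//B3LYP-D3(BJ)/def2-SVP in the gas phase, in electronic energy, above the separated molecules. The blind forecast of 19.0 kcal/mol for the barrier in electronic energy above the separated molecules at ωB97M-V/def2-TZVP//B3LYP-D3(BJ)/def2-SVP in the gas phase lies 1.4 kcal/mol over the calculated value and counts as a hit.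

The same structures can be carried through other levels of theory. Keeping the structures of the saddle point and of the minima on both sides as B3LYP-D3(BJ)/def2-SVP gave them, the barrier in electronic energy above the separated molecules in the gas phase is 9.3 kcal/mol at B3LYP-D3(BJ)/def2-SVP, 20.9 kcal/mol at B3LYP/6-31G(d), 9.5 kcal/mol at B3LYP-D3(BJ)/6-31G(d), 15.8 kcal/mol at M06-2X/6-311+G(d,p) and 17.6 kcal/mol at ωB97M-V/def2-TZVP. Each of these values can also be read against the level that produced the geometries. With B3LYP-D3(BJ)/def2-SVP as the reference, B3LYP/6-31G(d)//B3LYP-D3(BJ)/def2-SVP gives a barrier, counted from the separated molecules, that is 11.6 kcal/mol higher, in electronic energy in the gas phase. In the second comparison, with B3LYP-D3(BJ)/def2-SVP as the reference, B3LYP-D3(BJ)/6-31G(d)//B3LYP-D3(BJ)/def2-SVP moves the barrier, counted from the separated molecules, by no more than 0.2 kcal/mol, in electronic energy in the gas phase: the two values count as about the same. In the third, with B3LYP-D3(BJ)/def2-SVP as the reference, M06-2X/6-311+G(d,p)//B3LYP-D3(BJ)/def2-SVP gives a barrier, counted from the separated molecules, that is 6.5 kcal/mol higher, in electronic energy in the gas phase.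

Continuum media come last. The barrier, counted from the separated molecules, rises by 1.2 kcal/mol on the way from the gas phase into a conductor-like polarizable continuum model of toluene, at B3LYP-D3(BJ)/def2-SVP, in electronic energy, and the barrier, counted from the separated molecules, moves by 0.3 kcal/mol on the way from the gas phase into the SMD (solvation model based on density) continuum model of toluene, at B3LYP-D3(BJ)/def2-SVP, in electronic energy: the two values count as about the same. In the other solvent, the barrier, counted from the separated molecules, rises by 2.0 kcal/mol on the way from the gas phase into a conductor-like polarizable continuum model of acetonitrile, at B3LYP-D3(BJ)/def2-SVP, in electronic energy, and the barrier, counted from the separated molecules, moves by 0.6 kcal/mol on the way from the gas phase into the SMD (solvation model based on density) continuum model of acetonitrile, at B3LYP-D3(BJ)/def2-SVP, in electronic energy: the two values count as about the same.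

The step leads to a -16.7 kcal/mol reaction energy at B3LYP-D3(BJ)/def2-SVP in the gas phase, in electronic energy, between the minima at the two ends of the path. Beside it stands a -20.5 kcal/mol reaction energy at ωB97M-V/def2-TZVP//B3LYP-D3(BJ)/def2-SVP in the gas phase, in electronic energy, between the minima at the two ends of the path. Last comes a -30.1 kcal/mol reaction energy at ωB97M-V/def2-TZVP//B3LYP-D3(BJ)/def2-SVP in the gas phase, in electronic energy, between the separate, relaxed molecules of the two sides. The blind forecast of -26.0 kcal/mol for the reaction energy in electronic energy between the separate, relaxed molecules of the two sides at ωB97M-V/def2-TZVP//B3LYP-D3(BJ)/def2-SVP in the gas phase lies 4.1 kcal/mol over the calculated value.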